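How high is the barrier for the step on the board today? Take the structures as they are drawn: `c1(cc(ccc1)N([CH2:5]CCCF)C(=O)C)-c1n2c(ncc1)c(cn2)C(=O)c1cccs1.c12c(cccc2)C([N:8]([O:2])C1=O)=O>>s1cccc1C(=O)c1c2nccc(-c3cccc(c3)N(C(=O)C)[CH:5]CCCF)n2nc1.c12ccccc1C(=O)[N:8](C2=O)[OH:2]`. In kind, the step is a hydrogen atom transfer to the phthalimide N-oxyl radical.

What can you read off the drawing? H5-O2 forms and C5-H5 breaks. And where is C5? It carries two hydrogens, H5 and one other, and it is bonded to the amide nitrogen, which also bears the acetyl group and the aryl ring. C5 carries a three-carbon chain as well, and that chain ends in fluorine. On the other partner, O2 is the radical oxygen, bonded to N8, and N8 stands between the two carbonyl groups of the phthalimide oxyl. In the product, C5 keeps one hydrogen and holds the unpaired electron, while O2 carries the former H5.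

Now put your questions. Does the amide nitrogen next to C5 change what this transfer costs? Does the fluorine on the chain? The structures alone leave both open, so turn to something you can look up in the calculation: how far does H5 stand from C5 and from O2?

In the reactant you find a C5-H5 distance of 1.09 Å at the reactant end. The saddle point shows H5-O2 at 1.26 Å and C5-H5 at 1.29 Å. The product has an H5-O2 length of 0.99 Å at the path's end.

And N8-O2, drawn as a single bond on both sides? Side by side, the computation returns N8-O2 at 1.25 Å at the path's reactant end, N8-O2 measuring 1.33 Å at the saddle and N8-O2 measuring 1.37 Å at the path's product end.

Back to our question, and here energies enter. One convention comes in at this point: barriers are counted from the two partners' complex, in gas-phase electronic energy. The origin of the geometries and energies is OrbMol v2 (a neural network potential). The potential approximates ωB97M-V with def2-TZVPD. A small network taught on like steps at the potential's target DFT level corrected each electronic energy. How high is the climb, then? In the calculation the step has a barrier of 22.5 kcal/mol. And where does the step end? The computation returns an 11.8 kcal/mol reaction energy, between the path's two minima, the products lying together as one complex. One conformer and arrangement of the partners was followed, and a lower one is not ruled out. Electronic energies contain no zero-point energy, while a hydrogen moves in this step.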